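`O=[S:5]1(=O)[CH2:2][CH:8]=[CH:6][CH:9]=[C:10](c2c(F)c(F)c(F)c(F)c2F)[CH2:1]1`

A sulfonyl group, S5 with its two oxygens, sits between the methylene carbons C1 and C2, and C10, next to C1, bears a pentafluorophenyl group: `O=[S:5]1(=O)[CH2:2][CH:8]=[CH:6][CH:9]=[C:10](c2c(F)c(F)c(F)c(F)c2F)[CH2:1]1>>O=[S:5]=O.Fc1c(F)c(F)c([C:10](/[CH:9]=[CH:6]\[CH:8]=[CH2:2])=[CH2:1])c(F)c1F`.

The step drawn here, read from left to right, is a cheletropic loss of sulfur dioxide from a 2,7-dihydrothiepine 1,1-dioxide to a hexa-1,3,5-triene whose middle double bond is cis along the chain.

What stands on the left? One neutral molecule, with no formal charge on any atom. Its ring has seven members, S5 and six carbons. C8-C6 and C9-C10 are drawn double, and the single bond C6-C9 joins them. C8, the neighbour of C2, carries a hydrogen, where C10, the neighbour of C1, carries the fluorinated ring. That aryl group has fluorine on all five of its free ring carbons, two of them beside the bond to C10. The two halves of the seven-membered ring are unlike as drawn.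

What stands on the right? Two neutral molecules. One is sulfur dioxide, S5 with both oxygens and no carbon. The other is an open chain of six carbons, in the order C2, C8, C6, C9, C10, C1, with C2 and C1 as its methylene ends.

Which bonds are gone? C2-S5 breaks and C1-S5 breaks, in the same step, and the ring opens with them.

Which bonds are new? Each change lies between atoms already bonded on the left. C2-C8 rises to a double bond, C6-C9 rises to a double bond, and C10-C1 rises to a double bond. C8-C6 drops to a single bond, and C9-C10 drops to a single bond.

Energies, geometries and harmonic frequencies alike come from B3LYP-D3(BJ)/def2-SVP, gas phase; in this class one molecule becomes two; for both reaction energies the reactant side's energy is taken off the product side's: a difference between the separate, relaxed molecules of the two sides; each species counts as an ideal gas at 1 atm, 298.15 K.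

For this step the calculation gives a reaction energy of 15.0 kcal/mol in electronic energy and of -3.1 kcal/mol in free energy: its correction is -18.1 kcal/mol.

The entropy term alone comes to -15.3 kcal/mol: two molecules move and turn freely where one did, and what was vibration is now free motion; zero-point energy and thermal enthalpy make up the other -2.8 kcal/mol of the correction.

Leaving the class aside and counting all 8,144 computed steps in which one molecule becomes two, none larger than 24 non-hydrogen atoms, -15.1 kcal/mol is the median correction, and from -17.1 kcal/mol to -13.3 kcal/mol lie four in five; for a step whose class is not counted, that gives: electronic reaction energy less 15.1 kcal/mol, margin 2.0 kcal/mol. The margin is too narrow for some kinds of splitting, though, which take off about 18 kcal/mol.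

For the 137 steps counted in this class alone the correction has a median of -18.0 kcal/mol and spans -18.7 kcal/mol to -17.6 kcal/mol in four cases of five; the step told here stands inside that range.

The reaction energy in free energy of a further step of this class is estimated by its electronic reaction energy less 18.0 kcal/mol, the margin being 0.7 kcal/mol (how far that range reaches from its median); a margin here is on the correction alone, not on the reaction energy's own accuracy.

On this step, by the count of molecules alone, 15.0 kcal/mol less 15.1 kcal/mol gives -0.1 kcal/mol, 3.0 kcal/mol from the computed -3.1 kcal/mol: outside the count's margin of 2.0 kcal/mol.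

The class's rule yields 15.0 kcal/mol less 18.0 kcal/mol, that is -3.0 kcal/mol, and leaves 0.1 kcal/mol to the computed -3.1 kcal/mol: inside the class's margin of 0.7 kcal/mol; the nearer estimate is the class's. This step's electronic reaction energy is better taken from ωB97M-V/def2-TZVP, which on the same geometries gives +22.1 kcal/mol. In free energy that makes +4.0 kcal/mol, which is uphill, not downhill.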